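The question: how high is the barrier for `O=C[C:9]1=[CH:4][CH2:6][N:2]=[N:7][CH2:3]1` to lose `N#N` and give `C=CC(=C)C=O`, and how far does that number differ from one level of theory to another?

The bonds C6-N2 and C3-N7 have to break; they are the two carbon-nitrogen bonds that hold the nitrogen pair in the six-membered ring. No bond forms between atoms that were apart, so what is made comes from changes of bond order. N7-N2 goes from the double bond of the ring to the triple bond of `N#N`. On the carbon side, C6-C4 rises to a double bond and C9-C3 rises to a double bond, while C4-C9 drops to a single bond. The formyl group stays on C9, and C3, C9, C4 and C6 leave as an open chain with two double bonds.

Two things are open. How high does the saddle point of this step lie, and what reaction energy lies between the two sides? And how far do these numbers differ when the level changes while the structures stay?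

The saddle point and the minima on both sides were optimised at B3LYP-D3(BJ)/def2-SVP; each other level below is a single point on those structures. In what comes next, barriers are counted from the reactant at its lowest located minimum; unless something else is named they are given in electronic energy, in the gas phase, at B3LYP-D3(BJ)/def2-SVP. On those structures the step has an 8.9 kcal/mol barrier in electronic energy above the reactant at its lowest located minimum at B3LYP-D3(BJ)/def2-SVP in the gas phase. The two sides are separated by a -28.7 kcal/mol reaction energy in electronic energy between the separate, relaxed molecules of the two sides at B3LYP-D3(BJ)/def2-SVP in the gas phase.

Now the same structures go to a second level. What is the barrier there? This single point yields an 8.6 kcal/mol barrier in electronic energy above the reactant at its lowest located minimum at B3LYP/6-31G(d)//B3LYP-D3(BJ)/def2-SVP in the gas phase. For the two sides it yields a -30.9 kcal/mol reaction energy in electronic energy between the separate, relaxed molecules of the two sides at B3LYP/6-31G(d)//B3LYP-D3(BJ)/def2-SVP in the gas phase. In electronic energy in the gas phase, the change from B3LYP-D3(BJ)/def2-SVP to B3LYP/6-31G(d)//B3LYP-D3(BJ)/def2-SVP moves the barrier, counted from the reactant at its lowest located minimum, by 0.3 kcal/mol, which counts as about the same.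

The last level is again a single point on the structures from the optimisation. What does it give for the same two quantities? Here the step has a 13.0 kcal/mol barrier in electronic energy above the reactant at its lowest located minimum at ωB97X-D/6-311+G(d,p)//B3LYP-D3(BJ)/def2-SVP in the gas phase. The two sides are now separated by a -30.8 kcal/mol reaction energy in electronic energy between the separate, relaxed molecules of the two sides at ωB97X-D/6-311+G(d,p)//B3LYP-D3(BJ)/def2-SVP in the gas phase. In electronic energy in the gas phase, the change from B3LYP-D3(BJ)/def2-SVP to ωB97X-D/6-311+G(d,p)//B3LYP-D3(BJ)/def2-SVP raises the barrier, counted from the reactant at its lowest located minimum, by 4.1 kcal/mol.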